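`C[N+:2](=[CH2:3])[N-:7]C(=O)C(F)(F)F.c1cc(C[C:8]#[CH:5])co1>>C[N:2]1[CH2:3][C:8](Cc2ccoc2)=[CH:5][N:7]1C(=O)C(F)(F)F`

`COC(=O)[N-:7][N+:2](C)=[CH2:3].c1cc(C[C:8]#[CH:5])co1>>COC(=O)[N:7]1[N:2](C)[CH2:3][C:8](Cc2ccoc2)=[CH:5]1`

The two reactions shown share their class: either one, taken from left to right as drawn, is a 1,3-dipolar cycloaddition of an azomethine imine to an alkyne.

What stays the same in both: the left-hand side holds two molecules, and one of them, the alkyne, is identical in the two reactions. In it C5 carries a hydrogen and is triple-bonded to C8, and C8 carries a methylene link to a furan ring. The other molecule is the azomethine imine. Its C3 is a methylene end double-bonded to N2, N2 bears a methyl group and the positive charge, and N7, bonded to N2, bears the negative charge and a carbonyl group.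

The right-hand side is one neutral molecule with a five-membered ring containing two adjacent nitrogens. N2, C3, C8, C5 and N7 are its ring atoms. Two bonds are new: C3-C8 forms, and N7-C5 forms. C3-N2 drops to a single bond. C8-C5, triple on the left, is a double bond on the right. The formal charges on N2 and N7 are gone.

Now the one changed group. In the trifluoromethyl member the carbonyl carbon on N7 carries a trifluoromethyl group; in the methoxy member it carries a methoxy group. The group stands on no atom whose bonds change: the carbonyl carbon lies between it and N7, on the left-hand side and on the right-hand side alike.

Reactants and products keep the structures optimised at B3LYP-D3(BJ)/def2-SVP, where their harmonic frequencies are computed as well; one definition serves both members: right-hand side less left-hand side, taken between the separate, relaxed molecules of the two sides; a difference of 1.0 kcal/mol or less is too close to call; above that, the lower reaction energy is the more negative or less positive one; the reaction energies compared come from the single level B3LYP-D3(BJ)/def2-SVP, for the gas phase; in the free energies the temperature is 298.15 K and each molecule is an ideal gas at 1 atm; where two molecules become one, the free motion of two is traded for vibration in one, and the entropy so lost puts the reaction energy in free energy above the electronic one. In electronic energy the reaction energy of the trifluoromethyl member is -62.6 kcal/mol and that of the methoxy member -70.0 kcal/mol; the two differ by 7.4 kcal/mol, with the methoxy member the lower. In free energy the trifluoromethyl member shows a reaction energy of -44.2 kcal/mol, the methoxy member one of -52.1 kcal/mol; the methoxy member's reaction energy is the lower of the two, by 7.9 kcal/mol. Subtracting the trifluoromethyl member's reaction energy from the methoxy member's gives the energy of a formal exchange: the methoxy member's reaction forwards, the trifluoromethyl member's backwards. As the kind of energy changes, the trifluoromethyl member's reaction energy shifts by +18.4 kcal/mol, the methoxy member's by +17.9 kcal/mol: the difference goes from -7.4 kcal/mol to -7.9 kcal/mol, a change of 0.5 kcal/mol. For 263 counted pairs from 257 reactions of the class, a reaction energy shifts by 18.0 kcal/mol in the median, a difference by 0.5 kcal/mol (sizes only); eight in ten differences change by 1.0 kcal/mol at most; of 197 pairs with a lower member in electronic energy, that member is still the lower in free energy in 194, the other one in none, and the call is too close in 3; the pairs counted for the class include this pair. In the case of one more pair from this class, take the difference in free energy to be its value in electronic energy: within 1.0 kcal/mol of that value eight times out of ten; the ranking is kept in 194 of 197 ranked pairs; a difference changes by 0.5 kcal/mol in the median, a reaction energy on its own shifts by 18.0 kcal/mol: at least twice as much; the accuracy of the harmonic treatment is not what these counts test. This pair's own difference changes by 0.5 kcal/mol between the two settings, within the rule's 1.0 kcal/mol; the ranking is the same both times: the methoxy member lies lower in electronic energy and in free energy.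

How often such an estimate holds was counted on some computed cases of the class; for further cases it may hold less often.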